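`F[C:1]1=[CH:4][CH:7]=[CH:9][C@H:8]1[SiH3:5]`

One group separates the two structures: the substituent on C1, fluoro in `F[C:1]1=[CH:4][CH:7]=[CH:9][C@H:8]1[SiH3:5]` and acetoxymethyl in `CC(=O)OC[C:1]1=[CH:4][CH:7]=[CH:9][C@@H:8]1[SiH3:5]`. Both molecules are built on a five-membered carbon ring. In the fluoro member a lone fluorine atom is bonded to C1. In the acetoxymethyl member a methylene carbon is bonded to C1, and that carbon carries the oxygen of the ester group.

What does the step do to these atoms? The silyl group starts on C8, the ring neighbour of C1, where it shares the carbon with a hydrogen. It then moves across, as the fluoro case shows: `F[C:1]1=[CH:4][CH:7]=[CH:9][C@H:8]1[SiH3:5]>>F[C@:1]1([SiH3:5])[CH:4]=[CH:7][CH:9]=[CH:8]1`. Si5-C1 forms and Si5-C8 breaks. Around the ring, C8-C9 and C4-C7 rise to double bonds, while C1-C4 and C7-C9 drop to single bonds. The varied group therefore stands directly on an atom that gains a bond, and C8 is one atom away from it.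

Two questions are open. How high is the barrier with each group, and where does each reaction end?

The barrier comes first, and one convention serves for all that comes: energies are given in electronic energy at ωB97M-V/def2-TZVP//B3LYP-D3(BJ)/def2-SVP in the gas phase, unless something else is named, and a barrier is counted from the reactant at its lowest located minimum. Set side by side, going from the fluoro member to the acetoxymethyl member lowers the barrier in electronic energy above the reactant at its lowest located minimum at ωB97M-V/def2-TZVP//B3LYP-D3(BJ)/def2-SVP in the gas phase by 4.1 kcal/mol, from 18.2 kcal/mol to 14.1 kcal/mol.

Next come the transition states. The varied group stands on C1. The bond to ask about is Si5-C1, and then Si5-C8, the bond that is leaving the neighbouring carbon. How far has each one come in the two members, and how evenly do they change? Progress here is counted by bond order: the bond orders are of Wiberg's kind, in the IAO basis, at B3LYP-D3(BJ)/def2-SVP. For these bonds, the two members are about the same in the mean share of their change in bond order that the two forming and breaking bonds have made, the share of its change in bond order that Si5-C1 has made, the share of its change in bond order that Si5-C8 has made and the synchronicity, all at the transition state. As for the position of the saddle point along the path, the transition state is central in both members.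

Where does each reaction end? Both products carry the silyl group and the varied group on C1, with the ring double bonds now at C4-C7 and C8-C9. The fluoro member arrives at `FC1([SiH3])C=CC=C1`, the acetoxymethyl member at `CC(=O)OCC1([SiH3])C=CC=C1`. Comparing the two ends of the step, the reaction energy in electronic energy between the separate, relaxed molecules of the two sides at ωB97M-V/def2-TZVP//B3LYP-D3(BJ)/def2-SVP in the gas phase for the fluoro member, 8.4 kcal/mol, is higher than that for the acetoxymethyl member, 2.5 kcal/mol.

How far does the effect of the group hang on the level of theory? The barrier in electronic energy above the reactant at its lowest located minimum at B3LYP-D3(BJ)/def2-SVP in the gas phase for the fluoro member, 19.8 kcal/mol, is higher than that for the acetoxymethyl member, 16.6 kcal/mol.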